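`CC(=O)[CH:4]=[N+:7]=[N-:5].c1coc([C:2]#[CH:1])n1`

Both reactions start from the same alkyne, `c1coc([C:2]#[CH:1])n1`, and in both the carbon and the terminal nitrogen of a diazo compound add across its triple bond. Two bonds form, C4-C1 and N5-C2, and a ring of five atoms closes. As drawn, C4-N7 drops to a single bond and C1-C2 to a double bond. The ring on C2 stays as it is in the drawing, in both reactions.

What differs is one group. The acetyl member starts from `CC(=O)[CH:4]=[N+:7]=[N-:5]` and runs as `CC(=O)[CH:4]=[N+:7]=[N-:5].c1coc([C:2]#[CH:1])n1>>CC(=O)[C@@H:4]1[N:7]=[N:5][C:2](c2ncco2)=[CH:1]1`; the methyl member starts from `C[CH:4]=[N+:7]=[N-:5]`. That group stands directly on C4, an atom that gains a bond in this step.

What has to be known? How high is each barrier? Does a group on C4 touch only the new bond at C4, or also the other new bond, three atoms round the ring? And does any charge at the reacting atoms differ?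

Heights mean little until their terms are fixed: the level is ωB97M-V/def2-TZVP//B3LYP-D3(BJ)/def2-SVP in the gas phase and the energies are given in electronic energy, unless something else is named; a barrier is counted from the separated molecules. Set side by side, from the methyl member to the acetyl member the barrier in electronic energy above the separated molecules at ωB97M-V/def2-TZVP//B3LYP-D3(BJ)/def2-SVP in the gas phase goes up by 4.8 kcal/mol, from 11.6 kcal/mol to 16.4 kcal/mol.

That one number leaves the transition states unopened. To look inside them, a second convention is needed: the charges are IAO charges and the bond orders are of Wiberg's kind, in the IAO basis, at B3LYP-D3(BJ)/def2-SVP.

The group stands on C4. The bond to ask about next is C4-C1, the one that C4 gains. Has it reached a different point in the two members? The two members are about the same in the share of its change in bond order that C4-C1 has made, the charge on C1 and the charge on C2, all at the transition state.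

Now the other new bond, at the end of the diazo unit that carries no group. How far has it come? The share of its change in bond order that N5-C2 has made at the transition state of the acetyl member, 22%, is larger than that at the transition state of the methyl member, 16%.

How do the two new bonds stand against each other within the methyl member? At the transition state of the methyl member, N5-C2 is less advanced than C4-C1. And where on the path do the two transition states lie? The transition state is early in both members.

Charge still has to be checked, at the two ends of the diazo unit. At the carbon end, the charge on C4 at the transition state of the acetyl member, -0.16 e, is more negative than that at the transition state of the methyl member, -0.12 e. At the nitrogen end, the charge on N5 at the transition state of the acetyl member, -0.05 e, is more positive than that at the transition state of the methyl member, -0.09 e.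

Where does each step end, once the ring is closed? The reaction energy in electronic energy between the separate, relaxed molecules of the two sides at ωB97M-V/def2-TZVP//B3LYP-D3(BJ)/def2-SVP in the gas phase for the acetyl member, -51.4 kcal/mol, is higher than that for the methyl member, -61.8 kcal/mol.

One doubt remains: how do the two barriers stand at the level of the geometry itself? The barrier in electronic energy above the separated molecules at B3LYP-D3(BJ)/def2-SVP in the gas phase for the acetyl member, 13.2 kcal/mol, is higher than that for the methyl member, 8.3 kcal/mol.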